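`C[C:2](=[CH2:5])[CH:9]1O[C:8]1(C)[CH3:4]`

Read the drawing from the ring: this is an epoxide whose carbon C9 carries one hydrogen and an isopropenyl group, and whose carbon C8 carries two methyl groups, one of them labelled C4: `C[C:2](=[CH2:5])[CH:9]1O[C:8]1(C)[CH3:4]>>C[C:2]([CH3:5])=[CH:9]O[C:8](C)=[CH2:4]`. This step is classed by the bonds that change in it: a carbon-hydrogen bond forms, a carbon-carbon bond breaks, a carbon-hydrogen bond breaks, two carbon-carbon single bonds become double bonds and a carbon-carbon double bond becomes a single bond; the other members are steps that start from one molecule, taken from two public data sets and computed anew, that share this pattern. For the class it counts which bonds change and which of them share an atom, nothing else in the molecule; no member has more than 10 non-hydrogen atoms. The oxygen and the carbons C8 and C9 make up the three-membered ring of the reactant. C2, the inner alkene carbon of the isopropenyl group, is bonded to C9, is double-bonded to the methylene end C5, and bears a methyl group. H4 is one of the three hydrogens on the methyl carbon C4. In this step H4 passes from C4 to C5: the C4-H4 bond breaks and the C5-H4 bond forms. The C8-C9 bond breaks, and the epoxide ring opens with it. C8-C4 rises to a double bond, C2-C9 rises to a double bond, and C5-C2 drops to a single bond. At the saddle point the reacting atoms C2, C4, C5, C8, C9 and H4 form a ring of six atoms. The product is an open-chain ether with a double bond on each side of the oxygen: C4 is now a methylene end on C8, and C5 a methyl group on C2. Both barriers are electronic energies in the gas phase, counted from the minimum at the reactant end of the path, on geometries from B3LYP-D3(BJ)/def2-SVP. This step's barrier is 58.5 kcal/mol at B3LYP-D3(BJ)/def2-SVP and 63.9 kcal/mol at ωB97M-V/def2-TZVP: it moves by +5.4 kcal/mol. Over 50 steps of the class, computed alike, that change has a median of +6.9 kcal/mol; its middle eight tenths run from +5.2 kcal/mol to +10.1 kcal/mol: this step lies inside that span. For a next step of this class computed alike, add the class's median to its barrier at B3LYP-D3(BJ)/def2-SVP and allow 3.2 kcal/mol either way for the barrier at ωB97M-V/def2-TZVP: eight of ten or more of the counted steps lay inside. This step itself: 58.5 kcal/mol at B3LYP-D3(BJ)/def2-SVP against 63.9 kcal/mol at ωB97M-V/def2-TZVP, 5.4 kcal/mol apart; with the median added 65.4 kcal/mol, 1.5 kcal/mol apart: within the allowance. This step is one of the 50 steps counted.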